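Which bonds have to be made and which broken in `CC[C:5]#[N+:9][N-:3]C.COC(=O)[C:4]#[N:7]>>CC[c:5]1[n:9][n:3](C)[c:4](C(=O)OC)[n:7]1`? Two bonds have to form: C5-N7, between a carbon of one molecule and a nitrogen of the other, and N3-C4, between a nitrogen of the first molecule and a carbon of the second. The drawing parts no pair of atoms.

As drawn, from left to right, this step is a 1,3-dipolar cycloaddition of a nitrile imine to a cyano group.

What is each molecule on the left? The nitrile imine is a chain of three reacting atoms, C5, N9 and N3, with a triple bond C5-N9, a formal positive charge on N9 and a formal negative charge on N3. Its partner is methyl cyanoformate, whose cyano group is the triple bond N7-C4.

What sits at the reacting atoms? C5 carries an ethyl group, N3 a methyl group and C4 a methyl ester group, while N7 and N9 carry no substituent. The new bond N3-C4 joins the nitrogen with the methyl group to the carbon with the ester group.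

What stands on the right? The product is one neutral molecule, a triazole, with a ring of five atoms.

What has become of the triple bonds? C5-N9 and N7-C4 are both ring bonds in the triazole, and the formal charges on N9 and N3 are gone.

Energies, geometries and harmonic frequencies alike come from B3LYP-D3(BJ)/def2-SVP, gas phase; the two reaction energies told here are taken between the separate, relaxed molecules of the two sides, as the product side's energy less the reactant side's; throughout this class two molecules become one. This step has an electronic reaction energy of -93.8 kcal/mol; with zero-point energy it stands at -88.4 kcal/mol: a correction of +5.4 kcal/mol. Every vibration keeps some energy even at absolute zero, its zero-point energy; where two molecules join, part of their translation and rotation turns into new vibrations, which add to the product side's zero-point energy. Leaving the class aside and counting all 22,029 computed steps in which two molecules become one, none larger than 28 non-hydrogen atoms, +4.5 kcal/mol is the median correction, and from +3.4 kcal/mol to +5.6 kcal/mol lie four in five; so a step of no known class is estimated by its electronic reaction energy plus 4.5 kcal/mol, with 1.1 kcal/mol as the margin. That count is mostly of cycloadditions, though, and a whole class of any kind can lie outside its margin. In this class by itself 63 steps are counted: a median correction of +5.4 kcal/mol, with four in five from +5.0 kcal/mol to +6.5 kcal/mol; the step told here stands inside that range. For a further step of the class: add 5.4 kcal/mol to its electronic reaction energy to obtain the one with zero-point energy; margin 1.1 kcal/mol (how far that range reaches from its median); the two margins come from how far the corrections scatter; the error of the level itself is in neither. For this step the count of molecules alone leads to -89.3 kcal/mol, the calculation to -88.4 kcal/mol: a gap of 0.9 kcal/mol, inside the count's margin of 1.1 kcal/mol. The class's rule on this step: -93.8 kcal/mol plus 5.4 kcal/mol gives -88.4 kcal/mol, which is the computed value to the tenth; the nearer estimate is the class's.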